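Before any number arrives, what can be trusted? Only the drawing. In `C/[N+:9]([O-:1])=[CH:5]/c1ccc(F)cc1`, O1 and C5 are the two reacting ends, with N9 between them. N9 carries a methyl group, C5 carries a hydrogen and a para-fluorophenyl ring, and O1 carries nothing further. In `FC(F)[C:2]#[CH:8]`, a triple bond joins C8, which bears a hydrogen, to C2, which bears the difluoromethyl group. Both ends of one molecule must bond to both carbons of the other. What the drawing leaves open is which end goes to which carbon.

There are two answers. One is the substituted carbon at oxygen path, `C/[N+:9]([O-:1])=[CH:5]/c1ccc(F)cc1.FC(F)[C:2]#[CH:8]>>C[N:9]1[O:1][C:2](C(F)F)=[CH:8][C@@H:5]1c1ccc(F)cc1`. Here C5-C8 forms and O1-C2 forms, and the difluoromethyl group ends up on the ring carbon bonded to oxygen. The other is the substituted carbon at carbon path, `C/[N+:9]([O-:1])=[CH:5]/c1ccc(F)cc1.FC(F)[C:2]#[CH:8]>>C[N:9]1[O:1][CH:8]=[C:2](C(F)F)[C@H:5]1c1ccc(F)cc1`. Here C5-C2 forms and O1-C8 forms, and the difluoromethyl group ends up on the ring carbon bonded to C5. In both products C5-N9 drops to a single bond, C2-C8 drops to a double bond, and the ring counts five atoms: O1, N9, C5, C2 and C8.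

What should one expect from the structures alone? The forecaster reasoned that the difluoromethyl group would want to stay away from the aryl-bearing C5 and sit beside the open oxygen end. The forecaster argued that the inductive pull of the fluorines would work the other way, with O1 reaching for C8 and C5 reaching for C2. The forecaster judged that this pull would be weak. The forecaster expected that the path forming O1-C2 and C5-C8 would have the lower barrier. The forecaster thought that the inductive pull would narrow the gap between the two paths.

What follows is electronic energy at ωB97M-V/def2-TZVP on geometries from B3LYP-D3(BJ)/def2-SVP in the gas phase, with each barrier counted from the separated molecules, wherever nothing else is named. The blind forecast that the substituted carbon at oxygen path would have the lower barrier does not hold: the barrier in electronic energy above the separated molecules at ωB97M-V/def2-TZVP//B3LYP-D3(BJ)/def2-SVP in the gas phase on the substituted carbon at oxygen path, 11.7 kcal/mol, is higher than that on the substituted carbon at carbon path, 10.4 kcal/mol. On the size of the gap, the blind forecast of 1.5 kcal/mol for the gap by which the substituted carbon at oxygen path would lie below the other, both barriers taken in electronic energy above the separated molecules at ωB97M-V/def2-TZVP//B3LYP-D3(BJ)/def2-SVP in the gas phase, came out 2.8 kcal/mol too large.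

A barrier alone says nothing about the bonds, and a sceptic wants to know their state at each saddle point. By bond order is meant the Wiberg bond order in the IAO basis, by charge the IAO charge, at B3LYP-D3(BJ)/def2-SVP. The new bonds come next. C5-C8 stands at 35% of its change in bond order at the transition state of the substituted carbon at oxygen path, and O1-C2 stands at 31% of its change in bond order. C5-C2 stands at 30% of its change in bond order at the transition state of the substituted carbon at carbon path, and O1-C8 stands at 34% of its change in bond order. On this second path, does one new bond lead the other? O1-C8 and C5-C2 are about equally far along at the transition state of the substituted carbon at carbon path. And where do the saddle points stand along their paths? The transition state is early in both paths.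

With the bonds read, the gap itself can be asked about once more. The barrier in electronic energy above the separated molecules at ωB97M-V/def2-TZVP//B3LYP-D3(BJ)/def2-SVP in the gas phase of the substituted carbon at oxygen path lies 1.3 kcal/mol above that of the substituted carbon at carbon path. The substituted carbon at carbon path is favoured over the substituted carbon at oxygen path, of the paths computed.

What, then, differs between the two saddle points? The atoms of the first molecule are the place to begin. The two paths are about the same in the charge on C5 and the charge on O1, all at the transition state. The next atoms to ask about are those of the triple bond, and the labels need care here: C5 meets C8 on one path and C2 on the other. The calculation finds a charge of -0.23 e on C8 at the transition state of the substituted carbon at oxygen path, beside a charge of -0.02 e on C2. Set against these stand a charge of -0.15 e on C2 at the transition state of the substituted carbon at carbon path, beside a charge of -0.10 e on C8.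

Two questions remain. What do the finished rings show? The reaction energy in electronic energy between the separate, relaxed molecules of the two sides at ωB97M-V/def2-TZVP//B3LYP-D3(BJ)/def2-SVP in the gas phase on the substituted carbon at carbon path, -52.1 kcal/mol, is lower than that on the substituted carbon at oxygen path, -49.4 kcal/mol. And how far do the barriers hang on the method? The barrier in electronic energy above the separated molecules at B3LYP-D3(BJ)/def2-SVP in the gas phase on the substituted carbon at oxygen path, 7.8 kcal/mol, is higher than that on the substituted carbon at carbon path, 5.8 kcal/mol.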